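On seeing the structures, the forecaster reasoned that this would be an insertion of carbon monoxide into a carbon-nitrogen single bond, done in a single step. The reactants are `[C-]#[O+]` and `C=C(NO)C(C)N`, and the product is `C=C(C(=O)NO)C(C)N`; with labels the step reads `[C-:4]#[O+:5].C=[C:8](C(C)N)[NH:7]O>>C=[C:8](C(C)N)[C:4](=[O:5])[NH:7]O`. As drawn, C4-C8 forms, N7-C4 forms and N7-C8 breaks, so the reacting atoms C4, N7 and C8 make up a ring of three atoms at the transition state. N7 bears a hydroxyl group. C8 is one carbon of the terminal alkene and also bears the carbon that holds a methyl group and an amino group.

The forecaster argued that C4 would have to reach both C8 and N7 while the bond between those two atoms stretches. It reasoned that the carbon of carbon monoxide should be a poor electrophile toward the nitrogen lone pair and a weak nucleophile toward the alkene carbon. The forecaster thought that the bond to be broken would be reinforced by conjugation of the nitrogen lone pair with the vinyl group. In the forecaster's view the hydroxyl group on nitrogen would weaken that conjugation somewhat, and the substituent on C8 would donate a little, but the forecaster judged that neither would change the demand of the step. The barrier was therefore expected to be high. On geometry, the forecaster reasoned that both new bonds to C4 should be substantially formed before the old bond could release, so that the transition state would be balanced. The new bond to nitrogen was expected to be clearly longer than an amide bond. The breaking bond was expected to be stretched past a single-bond length but not yet broken.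

Geometry comes before energy in what the calculation gives. At the saddle point it places 1.79 Å for C4-C8 and 1.52 Å for N7-C4 and 1.74 Å for N7-C8 at the transition state. For the bond orders, charges are IAO charges and bond orders are Wiberg bond orders in the IAO basis, at B3LYP-D3(BJ)/def2-SVP on the data set's geometries. Within the three-membered ring the calculation gives C4-C8 with a bond order of 0.55 at the transition state, N7-C4 with a bond order of 0.90 and N7-C8 with a bond order of 0.58. The carbonyl bond of the inserting molecule appears as C4-O5 with a bond order of 1.79. On how far each bond stands: C4-C8 has made 57% of its change in bond order, N7-C4 has made 73% of its change in bond order, and N7-C8 has made 48% of its change in bond order. As a mean over the ring, on average the three forming and breaking bonds stand at 59% of their change in bond order, and the calculation assigns a synchronicity of 0.88 at the transition state.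

The question of height needs a convention: unless something else is named, an energy here is an electronic energy at B3LYP-D3/TZVP in the gas phase, and a barrier is counted from the separate reactants, each as the data set optimised it on its own. The saddle point and the energies, at B3LYP-D3/TZVP, come from the RGD1 data set, which assigned the saddle point to this reaction with a trained classifier and reports no path followed from it at a DFT level; ours, on the data set's geometries, are the bond orders and charges, at B3LYP-D3(BJ)/def2-SVP. For the forward direction the calculation gives a 70.4 kcal/mol barrier in electronic energy at B3LYP-D3/TZVP in the gas phase (above the separate reactants, each as the data set optimised it on its own). Between the two sides it gives a reaction energy in electronic energy at B3LYP-D3/TZVP in the gas phase (between the molecules of the two sides, each as the data set optimised it on its own) that comes to -21.3 kcal/mol. For the way back the calculation gives a 91.6 kcal/mol reverse barrier in electronic energy at B3LYP-D3/TZVP in the gas phase (above the product as the data set optimised it on its own).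

The verdicts can now be taken item by item. On the height of the step: the blind forecast of 48.0 kcal/mol for the barrier in electronic energy at B3LYP-D3/TZVP in the gas phase (above the separate reactants, each as the data set optimised it on its own) lies 22.4 kcal/mol under the calculated value. On the new bond to nitrogen: the blind forecast of 1.85 Å for N7-C4 at the transition state is 0.33 Å longer than the calculated value. On the breaking bond: the forecast of 1.95 Å for N7-C8 is 0.21 Å longer than the calculated value. On the character of the saddle point: the blind forecast that the transition state would be central holds: the saddle point is central.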